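We begin at the reactant end of the path, and we write the whole step on the board: `N#Cc1ccc([CH2:6][C:5](=[O:3])[N-:1][Br:9])cc1>>N#Cc1ccc([CH2:6][N:1]=[C:5]=[O:3])cc1.[Br-:9]`. As drawn, from left to right, this step is a Hofmann rearrangement of an N-haloamide anion to an isocyanate and a halide ion.

Let us walk along the left-hand structure, atom by atom. A benzene ring carries a cyano group, and at another ring position it carries the methylene carbon C6. C6 is bonded to the carbonyl carbon C5. C5 is double-bonded to O3 and single-bonded to N1. N1 bears the formal negative charge of the anion, and it also holds Br9. So the anion is a chain of atoms running from the ring through C6 and C5 to N1 and out to Br9.

Now the right-hand side. In the isocyanate the ring still carries the cyano group and C6, yet C6 is now bonded to N1, N1 to C5, and C5 to O3. Br9 stands alone as an ion with the negative charge. Comparing the two sides, we mark three bonds on the board. C6-N1 forms. C6-C5 breaks. N1-Br9 breaks. The carbon C6 thus moves its attachment from C5 to N1, and C5 stays bonded to N1 and O3 across the arrow. C5-N1 rises to a double bond.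

We need our conventions on the board next. Energies are given in electronic energy at B3LYP-D3(BJ)/ma-def2-SVP (with p functions on hydrogen) in a conductor-like polarizable continuum model of water, unless something else is named, and a barrier is counted from the minimum at the reactant end of the path; the geometries were optimised in that medium too. By bond order is meant the Wiberg bond order in the IAO basis, by charge the IAO charge.

On the path itself, we keep our eyes on C6, N1 and Br9. At 1% of the stretch of the path in which the bonds change the electronic energy at B3LYP-D3(BJ)/ma-def2-SVP (with p functions on hydrogen) in a conductor-like polarizable continuum model of water is 5.4 kcal/mol above the minimum at the reactant end of the path, with C6-N1 at 2.34 Å (bond order 0.04), C6-C5 at 1.59 Å (0.86), N1-Br9 at 2.14 Å (0.83).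

Where, along this stretch, does the transition state lie? The transition state lies at 39% of the stretch of the path in which the bonds change. How high is it? The calculation gives a barrier of 15.8 kcal/mol in electronic energy above the minimum at the reactant end of the path at B3LYP-D3(BJ)/ma-def2-SVP (with p functions on hydrogen) in a conductor-like polarizable continuum model of water. Beside that barrier stands a barrier of 20.1 kcal/mol in electronic energy above the minimum at the reactant end of the path at ωB97M-V/def2-TZVP//B3LYP-D3(BJ)/ma-def2-SVP (with p functions on hydrogen) in a conductor-like polarizable continuum model of water.

N1 is where C6-N1 forms and N1-Br9 breaks. Do N1-Br9 and C6-N1 change together or one after the other? Along the path N1-Br9 changes before C6-N1. Where along the stretch does each of them reach its midpoint? N1-Br9 is half changed at 32% of the stretch of the path in which the bonds change, and C6-N1 is half changed at 57% of that stretch. And at the transition state itself, how do these two bonds stand? At the transition state, C6-N1 is less advanced than N1-Br9. How far have all three bonds come there? The three forming and breaking bonds have made 45% of their change in bond order at the transition state, on average: by that measure (under 40% early, over 60% late) it is central; where it lies on the way, in per cent of the stretch, is another measure. Along the path the bonds change in one stage.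

We look at C6, C5, N1 and Br9 once more. At 98% of the stretch of the path in which the bonds change the electronic energy at B3LYP-D3(BJ)/ma-def2-SVP (with p functions on hydrogen) in a conductor-like polarizable continuum model of water is 22.2 kcal/mol below the minimum at the reactant end of the path, with C6-N1 at 1.52 Å (bond order 0.88), C6-C5 at 2.17 Å (0.05), N1-Br9 at 3.19 Å (0.01). At 98% of that stretch the path is not yet at its end: the energy there lies 17.3 kcal/mol above the minimum at the product end of the path. The computed step has a -39.5 kcal/mol reaction energy in electronic energy between the minima at the two ends of the path at B3LYP-D3(BJ)/ma-def2-SVP (with p functions on hydrogen) in a conductor-like polarizable continuum model of water.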